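Let us begin with what the forecaster could see, and what not. It saw the drawn structures, the list of bonds that change, and the method; it saw no number. On the board we have the reactant `O=[c:1]1o[nH:9][cH:5][c:7]1O`, a five-membered ring. C1 carries the exocyclic oxygen and is bonded to the ring oxygen and to C7. The ring oxygen is bonded to N9, N9 to C5, and C5 to C7, which bears the hydroxyl group. On the product side there are two molecules, `O[C:7]#[CH:5]` and `O=[C:1]1O[NH:9]1`. Between the pictures, N9-C1 forms, C1-C7 breaks and N9-C5 breaks. C5 and C7 are kept in the alkyne, while C1, the ring oxygen and N9 make up a three-membered ring. The reacting atoms N9, C1, C7 and C5 form a ring of four at the saddle point.

Now the forecaster's reasoning. The forecaster judged the small heteroatom ring to be a poor product, with a weak nitrogen-oxygen bond and a carbonyl carbon held at unfavourable angles. The forecaster thought that the reactant enjoys delocalisation among the hydroxyl oxygen, the carbon-carbon double bond, the nitrogen lone pair and the carbonyl group, and that this would be given up. It reasoned that the hydroxyl group would do nothing to help the cleavage at C7. The forecaster held that the lone pair on N9 should be the one helpful feature, but that its approach to C1 would be awkward. The barrier was therefore expected to be very large. With products so costly, the transition state should look like them: the forecaster pictured C1-C7 largely broken and N9-C1 close to a single bond.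

We turn to the geometry of the saddle point, where the calculation gives lengths of 1.64 Å for N9-C1 and 1.68 Å for C1-C7 and 2.54 Å for N9-C5 at the transition state. For the electronic side we need a definition: by bond order is meant the Wiberg bond order in the IAO basis, by charge the IAO charge, at B3LYP-D3(BJ)/def2-SVP on the data set's geometries. The calculation then gives N9-C1 with a bond order of 0.60 at the transition state and C1-C7 with a bond order of 0.60. On how far each has come: N9-C1 has made 58% of its change in bond order, and C1-C7 has made 42% of its change in bond order. For the third bond, N9-C5 has made 86% of its change in bond order. As one figure for all three, on average the three forming and breaking bonds stand at 62% of their change in bond order.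

Now we need energies, and a convention for them: what follows is electronic energy at B3LYP-D3/TZVP in the gas phase wherever nothing else is named, with each barrier counted from the reactant as the data set optimised it on its own. The energies are the RGD1 data set's own, at B3LYP-D3/TZVP; the set assigned the saddle point to this reaction with a trained classifier and reports no path followed from it at a DFT level; bond orders and charges are ours, at B3LYP-D3(BJ)/def2-SVP on the data set's geometries. The calculation gives a barrier of 129.0 kcal/mol in electronic energy at B3LYP-D3/TZVP in the gas phase (above the reactant as the data set optimised it on its own). Across the step it gives a reaction energy of 79.9 kcal/mol in electronic energy at B3LYP-D3/TZVP in the gas phase (between the molecules of the two sides, each as the data set optimised it on its own). For the way back it gives a 49.1 kcal/mol reverse barrier in electronic energy at B3LYP-D3/TZVP in the gas phase (above the separate products, each as the data set optimised it on its own).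

We go through the guesses one at a time. On the height: the blind forecast of 75.0 kcal/mol for the barrier in electronic energy at B3LYP-D3/TZVP in the gas phase (above the reactant as the data set optimised it on its own) came out 54.0 kcal/mol too low. On the forming bond: the blind forecast of 1.75 Å for N9-C1 at the transition state came out 0.11 Å too long, which counts as a hit. On the breaking carbon-carbon bond: the forecast of 2.15 Å for C1-C7 came out 0.47 Å too long. On the position of the saddle point: the blind forecast that the transition state would be late holds: the transition state is late.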